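The bonds that have to be made in `CC(C)[C:6]([C:10](C)=[O:9])=[C:4]=[O:5].C[CH:7]=[O:2]>>CC(C)[C:6]1=[C:10](C)[O:9][C@H:7](C)[O:2][C:4]1=[O:5]` are O9-C7 and C4-O2, and the drawing has no bond that breaks outright. The step drawn here, read from left to right, is a [4+2] cycloaddition of an alpha-oxoketene with a carbonyl compound to a 1,3-dioxin-4-one.

In `CC(C)[C:6]([C:10](C)=[O:9])=[C:4]=[O:5]`, C6 bears an isopropyl group and an acetyl group, whose carbon C10 carries a methyl group and a double bond to O9. C6 also has a double bond to C4, the ketene carbon, which in turn has a double bond to O5. The partner `C[CH:7]=[O:2]` is acetaldehyde: C7 carries a methyl group and a hydrogen and has a double bond to O2. The new ring is six-membered and runs through C6, C10, O9, C7, O2 and C4. C7-O2 drops to a single bond. O9-C10 drops to a single bond. C6-C4 drops to a single bond. C10-C6 rises to a double bond. In `CC(C)[C:6]1=[C:10](C)[O:9][C@H:7](C)[O:2][C:4]1=[O:5]`, C4 is the carbonyl carbon of a cyclic ester, bonded to O2, O5 and C6, and C7 is a stereocentre between the two ring oxygens, drawn as one enantiomer.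

The structures are the gas-phase ones throughout, and a solvent model is laid on them in single-point calculations; as its zero a barrier has the separated molecules; all barriers rest on electronic energies from B3LYP-D3(BJ)/def2-SVP. This step's barrier is 3.0 kcal/mol in the gas phase and 4.6 kcal/mol in a conductor-like polarizable continuum model of toluene: the change of medium shifts the barrier by +1.6 kcal/mol. With 86 steps of this class counted, the barrier shifts by a median of +1.4 kcal/mol, in eight of ten steps by +0.6 kcal/mol to +1.8 kcal/mol; this step is one of the counted; it lies within that span. Should a further step of the class come up, the class's rule gives that step's barrier in the conductor-like model of toluene as the one in the gas phase plus 1.4 kcal/mol, plus or minus 0.8 kcal/mol, the farthest that the span runs from its median; the margin speaks of the shift alone and leaves open whether the continuum model is right; with 0.8 kcal/mol of margin on 1.4 kcal/mol, eight cases of ten share the sign of the shift, while its size runs from +0.6 kcal/mol to +1.8 kcal/mol. Worked through for this step, 3.0 kcal/mol plus 1.4 kcal/mol equals 4.4 kcal/mol; computed in the conductor-like model of toluene, the barrier is 4.6 kcal/mol; the gap, 0.2 kcal/mol, lies inside the margin; the barrier in the gas phase, left as it is, lies 1.6 kcal/mol from the value computed in the conductor-like model of toluene.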